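`[H]/[N:6]=[CH:7]\[C:4](O)=[CH:5]\C`

Both members are the same chain of four reacting atoms, N6, C7, C4 and C5, and differ only in the group on C4. In the hydroxy member `[H]/[N:6]=[CH:7]\[C:4](O)=[CH:5]\C` that carbon bears a hydroxy group, in the amino member `[H]/[N:6]=[CH:7]\[C:4](N)=[CH:5]\C` an amino group. C5 carries a methyl group and a hydrogen, C7 a hydrogen, and N6 a hydrogen. As drawn, the step `[H]/[N:6]=[CH:7]\[C:4](O)=[CH:5]\C>>C[CH:5]1[NH:6][CH:7]=[C:4]1O` closes a ring of four atoms: C5-N6 forms, C4-C5 drops to a single bond, C4-C7 rises to a double bond, and C7-N6 drops to a single bond. The varied group sits on an inner atom of the chain. C4 takes no part in the new bond, but it is directly joined to C5, one end of that bond, and it belongs to two of the bonds whose order changes.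

From the structures the forecaster reasoned that a lone pair on the C4 substituent would push electron density onto C5 and would weaken the pi part of C4-C5. It argued that the closure should require a twist about this bond, with the pi overlap expected to be partly given up while the new bond is still incomplete. A stronger pi donor should make that twist cheaper. The forecaster judged the amino group to be the stronger donor of the two. The effect of the group on the ring product was expected to be alike in both members.

For the energies, the level is ωB97M-V/def2-TZVP//B3LYP-D3(BJ)/def2-SVP in the gas phase and the energies are given in electronic energy, unless something else is named; a barrier is counted from the minimum at the reactant end of the path. Going from one member to the other, the calculation finds that the barrier in electronic energy above the minimum at the reactant end of the path at ωB97M-V/def2-TZVP//B3LYP-D3(BJ)/def2-SVP in the gas phase of the hydroxy member and that of the amino member lie 0.7 kcal/mol apart, which counts as about the same. On the barriers: the blind forecast that the amino member would have the lower barrier does not hold: the barrier in electronic energy above the minimum at the reactant end of the path at ωB97M-V/def2-TZVP//B3LYP-D3(BJ)/def2-SVP in the gas phase for the amino member, 53.3 kcal/mol, and that for the hydroxy member, 54.0 kcal/mol, are about the same.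

The next thing to ask about is the bond that ends at the neighbour of the substituted carbon, C5-N6. Here by bond order is meant the Wiberg bond order in the IAO basis, at B3LYP-D3(BJ)/def2-SVP. The calculation finds that the two members are about the same in the C5-N6 distance and the share of its change in bond order that C5-N6 has made, all at the transition state. As for the place of the saddle point on the path, the transition state is late in both members. At the product end, the reaction energy in electronic energy between the minima at the two ends of the path at ωB97M-V/def2-TZVP//B3LYP-D3(BJ)/def2-SVP in the gas phase for the amino member, 17.5 kcal/mol, and that for the hydroxy member, 17.4 kcal/mol, are about the same. The geometry's own level yields a barrier of 54.2 kcal/mol in electronic energy above the minimum at the reactant end of the path at B3LYP-D3(BJ)/def2-SVP in the gas phase for the hydroxy member. The same treatment yields a barrier of 53.3 kcal/mol in electronic energy above the minimum at the reactant end of the path at B3LYP-D3(BJ)/def2-SVP in the gas phase for the amino member.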